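`C[CH2:9][CH2:8][NH2:4].N/[N:3]=[CH:5]\O`

C9-C5, H4-N3, C8-C9 and N4-H4 are the bonds to make and break in `C[CH2:9][CH2:8][NH2:4].N/[N:3]=[CH:5]\O>>[NH:4]=[CH2:8].C[CH2:9][CH:5](O)[NH:3]N`. What changes in this step is this: a carbon-carbon bond forms, a hydrogen-nitrogen bond forms, a carbon-carbon bond breaks, a hydrogen-nitrogen bond breaks, a carbon-nitrogen single bond becomes a double bond and a carbon-nitrogen double bond becomes a single bond; the class of this step holds steps that start from two molecules, taken from a public data set and computed anew, that share one pattern of such changes with it. Of a structure only the changing bonds, and which of them have an atom in common, decide on membership; 10 non-hydrogen atoms is the largest member's size.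

Note to self on the left-hand side: one molecule is propylamine, a chain with a methyl group on C9, C9 on C8, and C8 on the amine nitrogen N4, which carries H4 and a second hydrogen. The partner has four non-hydrogen atoms: an amino group on N3, N3 double-bonded to C5, and a hydroxyl group on C5, whose remaining substituent is one hydrogen. N3 carries no hydrogen as drawn.

Now the changes, pair by pair. C8-C9 breaks, and C9 with its methyl group is joined to C5 through the new bond C9-C5. N4-H4 breaks, and the former H4 is joined to N3 through the new bond H4-N3. C8-N4 rises to a double bond, and C5-N3 drops to a single bond. At the saddle point the reacting atoms form a ring of six atoms, read round as C8, N4, H4, N3, C5, C9.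

The products are two molecules. One is methanimine: C8 is now a methylene end, double-bonded to N4, which bears one hydrogen. In the other, C5 bears an ethyl group, the hydroxyl group, a hydrogen and N3, and N3 bears the former H4 and the amino group.

In this class two molecules meet at the saddle point; its barriers here are measured from the separated molecules, at B3LYP-D3(BJ)/def2-SVP, on that level's own geometries and harmonic frequencies, each gas ideal at 1 atm, 298.15 K. From electronic to Gibbs free energy a barrier adds three changes: zero-point energy, thermal enthalpy, and entropy times minus the temperature. For this step the calculation gives 82.7 kcal/mol in electronic energy and 91.6 kcal/mol in free energy: its correction is +8.9 kcal/mol. At the saddle point the two partners travel and tumble as one body; the free motion that is lost shows in the entropy term, +12.2 kcal/mol by itself. 91 steps of the class are counted: their median correction is +10.5 kcal/mol, and four of five run from +8.4 kcal/mol to +11.7 kcal/mol; this step's correction lies inside that range. Adding 10.5 kcal/mol to the electronic barrier of each of these steps gave the one in free energy to within 2.1 kcal/mol in at least four cases in five: the margin to keep. For this step the sum is 93.2 kcal/mol, the computed barrier 91.6 kcal/mol: a gap of 1.6 kcal/mol, inside the margin. This step's electronic barrier is better taken from ωB97M-V/def2-TZVP, which on the same geometries gives 94.3 kcal/mol.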